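`C1COC([C:8]2(C3OCCO3)[N:5]=[N:4][CH2:6][S:1]2)O1`

Two cyclic acetal groups sit on C8, the ring carbon bonded to both N5 and S1. On the far side of the sulfur, C6 is a plain methylene bonded to S1 and N4. The ring has five atoms: S1, C8, N5, N4 and C6, with a double bond drawn between the two nitrogens. The reaction as drawn is `C1COC([C:8]2(C3OCCO3)[N:5]=[N:4][CH2:6][S:1]2)O1>>C1COC([C-:8](C2OCCO2)[S+:1]=[CH2:6])O1.[N:5]#[N:4]`. C6-N4 and N5-C8 break, and N4-N5 becomes the triple bond of dinitrogen. C6-S1 rises to a double bond, and the product is drawn with a negative charge on C8 and a positive charge on S1.

The step drawn here, read from left to right, is a loss of dinitrogen from a 2,5-dihydro-1,3,4-thiadiazole to a reactive thiocarbonyl ylide, which goes on to a thiirane in the Barton-Kellogg olefination.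

The forecaster reasoned that the pull of the forming triple bond would be felt already at the transition state. It reasoned that the bonds to be cut were ordinary carbon-nitrogen single bonds next to an azo group. The forecaster concluded that both points should ease the climb. On the energy of the two sides, the forecaster argued that the strong new triple bond and the opening of the ring would be set against a charge-separated ylide with a weak sulfur-carbon double bond. It concluded that the ylide side should lie somewhat below the reactant.

What follows is electronic energy at ωB97M-V/def2-TZVP on geometries from B3LYP-D3(BJ)/def2-SVP in the gas phase wherever nothing else is named, with each barrier counted from the reactant at its lowest located minimum. Bare electronic energy is the place to start. For this saddle point the calculation gives a barrier of 34.6 kcal/mol in electronic energy above the reactant at its lowest located minimum at ωB97M-V/def2-TZVP//B3LYP-D3(BJ)/def2-SVP in the gas phase. The blind forecast of 26.0 kcal/mol for the barrier in electronic energy above the reactant at its lowest located minimum at ωB97M-V/def2-TZVP//B3LYP-D3(BJ)/def2-SVP in the gas phase came out 8.6 kcal/mol too low.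

Now the same saddle point in other kinds of energy, one at a time. First comes a barrier of 32.3 kcal/mol in electronic energy with zero-point energy above the reactant at its lowest located minimum at ωB97M-V/def2-TZVP//B3LYP-D3(BJ)/def2-SVP in the gas phase. Next stands a barrier of 32.4 kcal/mol in enthalpy above the reactant at its lowest located minimum at ωB97M-V/def2-TZVP//B3LYP-D3(BJ)/def2-SVP in the gas phase. The step then carries a barrier of 32.7 kcal/mol in free energy (harmonic, 1 atm) above the reactant at its lowest located minimum at ωB97M-V/def2-TZVP//B3LYP-D3(BJ)/def2-SVP in the gas phase. With the standard state changed, it carries a barrier of 32.7 kcal/mol in free energy (harmonic, 1 M) above the reactant at its lowest located minimum at ωB97M-V/def2-TZVP//B3LYP-D3(BJ)/def2-SVP in the gas phase.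

The treatment of low modes after Grimme places each vibration's entropy between that of a harmonic oscillator and that of a free rotor, closer to the rotor the softer the vibration, while zero-point energy and enthalpy stay harmonic. That treatment gives a barrier of 32.2 kcal/mol in free energy (low modes after Grimme, 1 atm) above the reactant at its lowest located minimum at ωB97M-V/def2-TZVP//B3LYP-D3(BJ)/def2-SVP in the gas phase. At the other standard state it gives a barrier of 32.2 kcal/mol in free energy (low modes after Grimme, 1 M) above the reactant at its lowest located minimum at ωB97M-V/def2-TZVP//B3LYP-D3(BJ)/def2-SVP in the gas phase.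

Keeping the structures of the saddle point and of the minima on both sides as B3LYP-D3(BJ)/def2-SVP gave them, the barrier in electronic energy above the reactant at its lowest located minimum in the gas phase is 31.5 kcal/mol at B3LYP-D3(BJ)/def2-SVP, 33.0 kcal/mol at M06-2X/def2-TZVP, 37.4 kcal/mol at PBE0-D3(BJ)/def2-SVP, 39.5 kcal/mol at ωB97X-D/def2-SVP and 34.6 kcal/mol at ωB97M-V/def2-TZVP. Read as shifts, set against B3LYP-D3(BJ)/def2-SVP, M06-2X/def2-TZVP//B3LYP-D3(BJ)/def2-SVP raises the barrier, counted from the reactant at its lowest located minimum, by 1.5 kcal/mol, both in electronic energy in the gas phase. Likewise, set against B3LYP-D3(BJ)/def2-SVP, PBE0-D3(BJ)/def2-SVP//B3LYP-D3(BJ)/def2-SVP raises the barrier, counted from the reactant at its lowest located minimum, by 5.9 kcal/mol, both in electronic energy in the gas phase. Last in the row, set against B3LYP-D3(BJ)/def2-SVP, ωB97X-D/def2-SVP//B3LYP-D3(BJ)/def2-SVP raises the barrier, counted from the reactant at its lowest located minimum, by 8.0 kcal/mol, both in electronic energy in the gas phase.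

That leaves where the step leads: the ylide and dinitrogen, set against the reactant. The path closes with a reaction energy in electronic energy between the minima at the two ends of the path at ωB97M-V/def2-TZVP//B3LYP-D3(BJ)/def2-SVP in the gas phase that comes to 0.6 kcal/mol. The geometry's own level has a reaction energy in electronic energy between the minima at the two ends of the path at B3LYP-D3(BJ)/def2-SVP in the gas phase that comes to 4.7 kcal/mol. The two sides show a reaction energy in electronic energy between the separate, relaxed molecules of the two sides at ωB97M-V/def2-TZVP//B3LYP-D3(BJ)/def2-SVP in the gas phase that comes to 6.5 kcal/mol. The blind forecast of -6.0 kcal/mol for the reaction energy in electronic energy between the separate, relaxed molecules of the two sides at ωB97M-V/def2-TZVP//B3LYP-D3(BJ)/def2-SVP in the gas phase came out 12.5 kcal/mol too low.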